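Study note on one step, so I can come back to it later: `C=CC[N+:6](=[CH2:5])[O-:1].C/[CH:9]=[CH:2]/C>>C=CC[N:6]1[CH2:5][C@@H:9](C)[C@H:2](C)[O:1]1`.

The forecaster reasoned that the unsubstituted methylene end of the nitrone would be open and would carry a large frontier orbital coefficient. It reasoned that the allyl group on nitrogen should be electronically innocent. The alkene would be a plain dialkyl alkene, and the forecaster judged that the interaction would be fairly balanced.

The step drawn here, read from left to right, is a 1,3-dipolar cycloaddition of a nitrone to an alkene. Partner A is `C=CC[N+:6](=[CH2:5])[O-:1]`, which bears O1, C5 and N6, and partner B is `C/[CH:9]=[CH:2]/C`, which bears C2 and C9.

Reading the drawing, N6 stands between C5 and O1 and also bears the allyl group. C5 is a methylene end, double-bonded to N6. N6 has the formal positive charge and O1 the formal negative one. In partner B, C9 and C2 share the double bond and each carries one methyl group. C5-C9 and O1-C2 are the new bonds. C5-N6 drops to a single bond, and C9-C2 drops to a single bond. The drawn product has a five-membered ring of N6, C5, C9, C2 and O1, and the allyl group stays on N6 with its own double bond untouched.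

The forecaster argued that the two methyl groups should push the barrier somewhat above that of the parent addition to an unsubstituted alkene. It reasoned that the carbon end of the nitrone should be the softer end, and mistook it for the more nucleophilic end, which in a nitrone is the oxygen. C5-C9 was expected to be the shorter of the two forming bonds, and O1-C2 was expected to be somewhat longer. The forecaster expected a strongly exothermic step, with two pi bonds traded for two sigma bonds. It concluded that the transition state should sit on the early side, with both forming bonds still long relative to their final lengths.

Now the calculation, one item at a time, geometry before any energy. At the saddle point the reacting atoms form a ring of five atoms, and the path has a single stage. The structure has a single imaginary frequency of 417i cm-1. Of the stretching of the two forming bonds in the imaginary mode, C5-C9 makes up 64%.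

Start with the carbon-carbon contact, where the optimised structure has C5-C9 measuring 2.17 Å at the transition state. The forecast of 2.18 Å for C5-C9 turned out 0.01 Å too long, which counts as a hit. Then the carbon-oxygen contact, with O1-C2 measuring 2.16 Å. The forecast of 2.30 Å for O1-C2 turned out 0.14 Å too long, which counts as a hit. For comparison, the finished ring has C5-C9 measuring 1.54 Å at the product end of the path and O1-C2 measuring 1.44 Å.

Next, how far the bonds have come, and a note on terms: the charges are IAO charges and the bond orders are of Wiberg's kind, in the IAO basis, at B3LYP-D3(BJ)/def2-SVP. The new bonds appear as C5-C9 with a bond order of 0.39 at the transition state and O1-C2 with a bond order of 0.32. Among the bonds already present in the partners, the same structure has C5-N6 with a bond order of 1.37, C9-C2 with a bond order of 1.50 and N6-O1 with a bond order of 1.21. C5-C9 has made 40% of its change in bond order, and O1-C2 has made 35% of its change in bond order. The two forming bonds have made 37% of their change in bond order on average. The blind forecast that the transition state would be early holds: this is an early transition state. The computed structure also has a synchronicity of 0.93 at the transition state.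

On to the charges at the two ends of partner A. The carbon end starts from a charge of -0.28 e on C5 at the reactant end of the path and then shows a charge of -0.19 e on C5 at the transition state. The oxygen end starts from a charge of -0.51 e on O1 at the reactant end of the path and then shows a charge of -0.45 e on O1 at the transition state.

The energies come at the end of these notes. Unless something else is named, an energy here is an electronic energy at ωB97M-V/def2-TZVP on geometries from B3LYP-D3(BJ)/def2-SVP in the gas phase and a barrier is counted from the separated molecules. What does it cost to bend the partners into shape? The electronic distortion energy of partner B at B3LYP-D3(BJ)/def2-SVP in the gas phase, 10.4 kcal/mol, is smaller than that of partner A, 14.6 kcal/mol. The 14.6 kcal/mol of electronic energy to distort partner A, the 10.4 kcal/mol of electronic energy to distort partner B and the electronic interaction energy of -15.4 kcal/mol between them add up to the barrier of 9.6 kcal/mol in electronic energy above the separated molecules at B3LYP-D3(BJ)/def2-SVP in the gas phase.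

Across the whole step the calculation has a -35.6 kcal/mol reaction energy between the separate, relaxed molecules of the two sides, in electronic energy at ωB97M-V/def2-TZVP//B3LYP-D3(BJ)/def2-SVP in the gas phase. For the continuum media, the barrier, counted from the separated molecules, rises by 1.7 kcal/mol on the way from the gas phase into the SMD (solvation model based on density) continuum model of toluene, at B3LYP-D3(BJ)/def2-SVP, in electronic energy. Next to it, the barrier, counted from the separated molecules, rises by 2.5 kcal/mol on the way from the gas phase into the SMD (solvation model based on density) continuum model of acetonitrile, at B3LYP-D3(BJ)/def2-SVP, in electronic energy.

Finally the barrier itself. Level after level on the same structures (the saddle point and the minima on both sides, from B3LYP-D3(BJ)/def2-SVP), the barrier in electronic energy above the separated molecules in the gas phase reads 9.6 kcal/mol at B3LYP-D3(BJ)/def2-SVP, 14.5 kcal/mol at B3LYP-D3(BJ)/def2-TZVP, 13.8 kcal/mol at M06-2X/6-311+G(d,p), 12.0 kcal/mol at ωB97X-D/def2-SVP and 15.0 kcal/mol at ωB97M-V/def2-TZVP. The blind forecast of 15.0 kcal/mol for the barrier in electronic energy above the separated molecules at ωB97M-V/def2-TZVP//B3LYP-D3(BJ)/def2-SVP in the gas phase turned out exactly right, which counts as a hit.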